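`C/[N:3]=[C:9](\c1ccoc1)[O:7][c:8]1ccccc1`

Notes to self, reading the drawing. On the left, N3 carries a methyl group and a double bond to C9; C9 carries a furan ring, attached through a ring carbon that has no bond to the ring oxygen; O7 bridges C9 and C8, and C8 is the ipso carbon of a phenyl ring: `C/[N:3]=[C:9](\c1ccoc1)[O:7][c:8]1ccccc1>>C[N:3]([C:9](c1ccoc1)=[O:7])[c:8]1ccccc1`. As drawn, from left to right, this step is a Chapman rearrangement.

The left-hand molecule is an aryl imidate, and the atoms N3, C9, O7 and C8 form an open chain in it, with N3 and C8 at the two ends. The right-hand molecule is an amide of a furan carboxylic acid, with the methyl group and the phenyl ring both on its nitrogen. The two molecules are isomers, each neutral, with formal charges on neither side. The drawing has two rings on each side, one of five atoms and one of six.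

One bond is new on the product side: C8-N3 forms, joining the two ends of that chain. One bond is gone: C8-O7 breaks. C8 passes from O7 to N3. O7-C9 rises to a double bond, and C9-N3 drops to a single bond. N3 has two neighbours on the left, C9 and the methyl carbon; on the right it has three, with C8 as the third. O7 has C9 and C8 as neighbours on the left, and C9 alone on the right. On the right, C9 is a carbonyl carbon, bonded to O7, N3 and the furan ring.

The energies are electronic, in the gas phase; one set of geometries, optimised at B3LYP-D3(BJ)/def2-SVP, serves both levels; a reaction energy is the difference between the reactant and the product, each at its lowest located minimum. This step's reaction energy is -21.7 kcal/mol at B3LYP-D3(BJ)/def2-SVP and -20.3 kcal/mol at ωB97M-V/def2-TZVP: a shift of +1.4 kcal/mol. In this class, with 151 steps counted, shifts run from 0.0 kcal/mol to +2.1 kcal/mol in eight cases of ten, with a median of +1.2 kcal/mol; this step, one of those counted, lies inside that span. As to a further step of the class, the estimate of the reaction energy at ωB97M-V/def2-TZVP is the value at B3LYP-D3(BJ)/def2-SVP plus 1.2 kcal/mol; the margin is 1.2 kcal/mol, that span's farthest reach from its median; it is the shift's spread that the margin measures: how near either level comes to the true value is another matter. Worked on this step, -21.7 kcal/mol plus 1.2 kcal/mol makes -20.5 kcal/mol; at ωB97M-V/def2-TZVP the calculation gives -20.3 kcal/mol; the difference, 0.2 kcal/mol, is inside the margin.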